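Student: Which bonds change in `C=[CH:6][N:1](C)C[C:7](N)=[O:2]>>C=[CH:6][O:2][C@:7]1(N)C[N:1]1C`, and how far does the barrier of this step depend on the kind of calculation?

Tutor: N1-C7 and C6-O2 have to be made, N1-C6 has to be broken, and C7-O2 drops to a single bond. What is called its class here: steps of two public data sets, computed anew, whose bonds form, break and change in order between the same elements and in the same pattern as this one's. Now look at the reactant. It is one neutral molecule, and no second partner is drawn. N1 is a tertiary amine nitrogen with three carbon neighbours: a methyl group, the vinyl group through C6, and a methylene group joined to C7. C6 is the inner carbon of the vinyl group; it carries one hydrogen and is joined by its double bond to a terminal methylene carbon. C7 is the carbonyl carbon of a primary amide, bonded to the methylene carbon, to an amino group and, by a double bond, to O2. O2 has no other neighbour. N1 and C7 are separated by that methylene carbon alone. Between C6 and O2 stand N1, the methylene carbon and C7. At the saddle point the reacting atoms N1, C6, O2 and C7 form a ring of four atoms. The vinyl group leaves N1 and ends on O2, with its carbon-carbon double bond drawn unchanged, and no hydrogen changes its place as drawn. New in the product is a three-membered ring of N1, C7 and the methylene carbon, an aziridine. N1 there bears its methyl group and no longer bears the vinyl group. C7, drawn as a stereocentre, now bears the amino group and the vinyl ether oxygen O2.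

Both barriers are electronic energies in the gas phase, counted from the minimum at the reactant end of the path, on geometries from B3LYP-D3(BJ)/def2-SVP. -0.3 kcal/mol: by so much this step's barrier moves from M06-2X/def2-TZVP, 90.2 kcal/mol, to ωB97M-V/def2-TZVP, 89.9 kcal/mol. That move has a median of -0.6 kcal/mol in its class (96 steps computed alike) and runs from -2.4 kcal/mol to +0.5 kcal/mol in eight of ten: this step lies inside that span. For a next step of this class computed alike: add the class's median to the barrier at M06-2X/def2-TZVP and allow for 1.8 kcal/mol: in eight of ten or more of these steps the sum lay that near the barrier at ωB97M-V/def2-TZVP. For this step too the sum came within the allowance: 89.6 kcal/mol, 0.3 kcal/mol from its barrier at ωB97M-V/def2-TZVP; without the median added the miss is 0.3 kcal/mol; this step is one of the 96 steps counted.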